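Question: in `[CH2:1]=[N+:7]=[N-:2].FC(F)(F)[C:5]#[N:9]>>FC(F)(F)[C:5]1=[N:9][N:2]=[N:7][CH2:1]1`, which bonds have to be made, which bonds have to change, and what barrier does the calculation give for this step? The step drawn here, read from left to right, is a 1,3-dipolar cycloaddition of a diazo compound to a nitrile. Two bonds have to be made, C1-C5 and N2-N9; C1 and C5 stand in separate molecules, and N2 and N9 do as well. No bond has to break outright. C1-N7 drops to a single bond. C5-N9 drops to a double bond. N7-N2 is drawn double on both sides of the arrow.

The three-atom partner, `[CH2:1]=[N+:7]=[N-:2]`, is diazomethane, a chain that runs from C1 through N7 to N2. Its carbon end, C1, carries two hydrogens and a double bond to N7. The central N7 bears the formal positive charge, and the terminal N2 bears the formal negative charge. The other molecule, `[N:9]#[C:5]C(F)(F)F`, is trifluoroacetonitrile: C5 and N9 share a triple bond, C5 bears the trifluoromethyl group, and N9 carries no further substituent. The carbon and the three fluorines of that group have no labels, and none of their bonds changes. The reaction as drawn pairs the ends in one orientation: C1 meets C5, and N2 meets N9. No hydrogen and no fluorine changes its place in this step.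

The product, `FC(F)(F)[C:5]1=[N:9][N:2]=[N:7][CH2:1]1`, holds a new ring of five atoms, closed by C1-C5 and N2-N9. In it C1 is a ring methylene with its two hydrogens, C5 bears the trifluoromethyl group and a double bond to N9, and N7 and N2 carry no formal charge.

The geometries come from B3LYP-D3(BJ)/def2-SVP; the barriers, electronic energies in the gas phase, count from the separated molecules. From B3LYP/def2-SVP to B3LYP-D3(BJ)/def2-SVP this step's barrier goes from 11.5 kcal/mol to 7.3 kcal/mol: by -4.2 kcal/mol. Among the 47 steps of its class computed alike the median move is -6.6 kcal/mol; between -8.7 kcal/mol and -5.2 kcal/mol lie eight of ten: this step lies over the upper end of that span. A next step of this class computed alike: its barrier at B3LYP/def2-SVP plus the class's median, give or take 2.1 kcal/mol, is what to expect at B3LYP-D3(BJ)/def2-SVP: it held in eight of ten or more of these steps. This step's own sum, 4.9 kcal/mol, misses its barrier at B3LYP-D3(BJ)/def2-SVP by 2.4 kcal/mol: more than the allowance; without the median added the miss is 4.2 kcal/mol; this step is itself among the 47 steps counted.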